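Two molecules meet here: `CC(=O)/[CH:9]=[S+:1]/[O-:7].CC(C)(C)[C:6]#[CH:4]>>CC(=O)[C@H:9]1[S:1][O:7][C:6](C(C)(C)C)=[CH:4]1`. In the first, C9 carries an acetyl group and one hydrogen and is double-bonded to S1, and S1 in turn carries O7. S1 bears the formal positive charge and O7 the formal negative one. In the second, C6 carries a tert-butyl group, and C4, at the other end of the triple bond, carries a hydrogen.

Which bonds must change? C9-C4 forms and O7-C6 forms, closing a ring of five atoms: S1, O7, C6, C4 and C9. C9-S1 drops to a single bond, and C4-C6, triple in the alkyne, is drawn double in the product. The acetyl group stays on C9 and the tert-butyl group stays on C6.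

The step drawn here, read from left to right, is a 1,3-dipolar cycloaddition of a sulfine (a thiocarbonyl oxide) to an alkyne. This sulfine has two forms, and this step starts from the one with the larger group on carbon across from the oxygen; its barrier and reaction energy count from that form alone.

Where do the structures come from? The saddle point and the minima on both sides were optimised at B3LYP-D3(BJ)/def2-SVP in the gas phase. At the saddle point the reacting atoms form a ring of five atoms, and the carbonyl of the acetyl group is s-trans to the reacting C9-S1 double bond. Every other level in this text is a single point on those geometries.

Two questions stay open. How high is the barrier, and how far does its number differ from one level to another? For the energies that come now, unless the sentence names something else, read every energy as electronic energy at B3LYP-D3(BJ)/def2-SVP in the gas phase and every barrier as measured from the separated molecules.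

What does the level of the geometry itself give? The calculation arrives at a barrier that comes to 9.0 kcal/mol in electronic energy above the separated molecules at B3LYP-D3(BJ)/def2-SVP in the gas phase. For the whole step it has a reaction energy that comes to -66.4 kcal/mol in electronic energy between the separate, relaxed molecules of the two sides at B3LYP-D3(BJ)/def2-SVP in the gas phase.

What does another basis set give, on the same structures? The single point at B3LYP-D3(BJ)/6-31G(d) has a barrier that comes to 8.7 kcal/mol in electronic energy above the separated molecules at B3LYP-D3(BJ)/6-31G(d)//B3LYP-D3(BJ)/def2-SVP in the gas phase. Beside it stands a reaction energy that comes to -64.3 kcal/mol in electronic energy between the separate, relaxed molecules of the two sides at B3LYP-D3(BJ)/6-31G(d)//B3LYP-D3(BJ)/def2-SVP in the gas phase. In electronic energy in the gas phase, the change from B3LYP-D3(BJ)/def2-SVP to B3LYP-D3(BJ)/6-31G(d)//B3LYP-D3(BJ)/def2-SVP moves the barrier, counted from the separated molecules, by 0.3 kcal/mol: the two values count as about the same.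

Three levels remain, one functional after another, each with the same basis set. What does PBE0-D3(BJ)/def2-TZVP give? Its single point shows a barrier that comes to 14.5 kcal/mol in electronic energy above the separated molecules at PBE0-D3(BJ)/def2-TZVP//B3LYP-D3(BJ)/def2-SVP in the gas phase. For the whole step there is a reaction energy that comes to -57.5 kcal/mol in electronic energy between the separate, relaxed molecules of the two sides at PBE0-D3(BJ)/def2-TZVP//B3LYP-D3(BJ)/def2-SVP in the gas phase. In electronic energy in the gas phase, the change from B3LYP-D3(BJ)/def2-SVP to PBE0-D3(BJ)/def2-TZVP//B3LYP-D3(BJ)/def2-SVP raises the barrier, counted from the separated molecules, by 5.5 kcal/mol.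

And M06-2X/def2-TZVP? Here the calculation has a barrier that comes to 19.1 kcal/mol in electronic energy above the separated molecules at M06-2X/def2-TZVP//B3LYP-D3(BJ)/def2-SVP in the gas phase. Beside it stands a reaction energy that comes to -55.5 kcal/mol in electronic energy between the separate, relaxed molecules of the two sides at M06-2X/def2-TZVP//B3LYP-D3(BJ)/def2-SVP in the gas phase. In electronic energy in the gas phase, the change from B3LYP-D3(BJ)/def2-SVP to M06-2X/def2-TZVP//B3LYP-D3(BJ)/def2-SVP raises the barrier, counted from the separated molecules, by 10.1 kcal/mol.

What is left is ωB97M-V/def2-TZVP. Its single point shows a barrier that comes to 19.2 kcal/mol in electronic energy above the separated molecules at ωB97M-V/def2-TZVP//B3LYP-D3(BJ)/def2-SVP in the gas phase. The step as a whole carries a reaction energy that comes to -55.7 kcal/mol in electronic energy between the separate, relaxed molecules of the two sides at ωB97M-V/def2-TZVP//B3LYP-D3(BJ)/def2-SVP in the gas phase. In electronic energy in the gas phase, the change from B3LYP-D3(BJ)/def2-SVP to ωB97M-V/def2-TZVP//B3LYP-D3(BJ)/def2-SVP raises the barrier, counted from the separated molecules, by 10.2 kcal/mol.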